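The forecaster thought first of a ring of six reacting atoms on seeing `[CH3:8][CH2:5][CH:9]1C[CH2:6]1` fall apart into `[CH2:8]=[CH2:5]`, `[CH:9]1=[CH:6]C1` and `[H][H]`. What can be read from the drawing alone? H6 sits on the ring carbon C6, and H8 sits on the methyl carbon C8. The chain carbon C5 is joined to the ring carbon C9. To reach the three fragments, C8-H8 breaks, C6-H6 breaks and C5-C9 breaks, while H8-H6 forms. The atoms H6, C6, C9, C5, C8 and H8 close the ring of six.

How costly should that be? The forecaster reasoned that two bonds from carbon to hydrogen and one single bond between carbons would have to stretch a long way before the new bonds gave anything back. It reasoned that an unsaturated three-membered ring among the products should add a further penalty to splitting one molecule into three. The forecaster held that the ring would give no electronic help worth counting. A very high barrier was therefore expected.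

Where on the path should the saddle point lie? The forecaster argued that a step so strongly uphill should have a transition state that looks like the products. The bond from C6 to H6 was expected to be well stretched. The two hydrogens were expected to be nearly joined, with a separation somewhat above that of the free molecule.

What has to be known to test this? The geometry comes before anything else. For reference, the starting structure has C6-H6 at 1.09 Å at the reactant end of the path, and C8-H8 at 1.10 Å and C5-C9 at 1.52 Å. At the saddle point the calculation gives 0.86 Å for H8-H6 and 1.77 Å for C8-H8 and 2.33 Å for C5-C9 and 1.63 Å for C6-H6 at the transition state. The finished molecule of hydrogen has H8-H6 at 0.76 Å at the product end of the path.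

Lengths alone do not say how much bonding is left. A word on terms is needed here: by bond order is meant the Wiberg bond order in the IAO basis, by charge the IAO charge, at B3LYP-D3(BJ)/def2-SVP. On that measure the calculation gives H8-H6 with a bond order of 0.69 at the transition state, beside C6-H6 with a bond order of 0.24. What of the two bonds between carbons that stay in the fragments? For these the calculation gives C8-C5 with a bond order of 1.69 and C9-C6 with a bond order of 1.60. How far has the whole set of four moved? By the calculation, the four forming and breaking bonds have made 74% of their change in bond order on average. Do the changes keep pace with each other? The calculation gives a synchronicity of 0.97 at the transition state, and the path has a single stage.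

Does charge build up anywhere in the ring of six? On the two hydrogens the calculation gives 0.12 e on H8 at the reactant end of the path and 0.13 e on H6. At the saddle point it gives 0.01 e on H8 at the transition state and 0.03 e on H6.

Now the energies, and with them a convention: barriers are counted from the minimum at the reactant end of the path; unless something else is named they are given in electronic energy, in the gas phase, at ωB97M-V/def2-TZVP//B3LYP-D3(BJ)/def2-SVP. How much do the three fragments cost against the starting molecule? The calculation gives a reaction energy of 88.8 kcal/mol in electronic energy between the minima at the two ends of the path at ωB97M-V/def2-TZVP//B3LYP-D3(BJ)/def2-SVP in the gas phase. How high is the climb to the saddle point? The calculation gives a barrier of 116.1 kcal/mol in electronic energy above the minimum at the reactant end of the path at ωB97M-V/def2-TZVP//B3LYP-D3(BJ)/def2-SVP in the gas phase.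

What became of each guess? On the height of the climb, the blind forecast of 85.0 kcal/mol for the barrier in electronic energy above the minimum at the reactant end of the path at ωB97M-V/def2-TZVP//B3LYP-D3(BJ)/def2-SVP in the gas phase came out 31.1 kcal/mol too low. On the distance between the two hydrogens, the blind forecast of 0.95 Å for H8-H6 at the transition state came out 0.09 Å too long, which counts as a hit. On the ring carbon and its hydrogen, the forecast of 1.50 Å for C6-H6 came out 0.13 Å too short, which counts as a hit. On the place of the saddle point along the path, the blind forecast that the transition state would be late holds: this is a late transition state.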